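`CC(C)C[C:9](/[CH:5]=[CH:4]\[CH:1]=[CH2:8])=[O:3]`

Start at the ketone. C9 is the carbonyl carbon with O3 on it, an isobutyl group on one side and a four-carbon chain with two double bonds on the other. The chain runs C5, C4, C1, C8: C5 is bonded to C9, C4 and C1 each carry one hydrogen, and C8 is a methylene end with two hydrogens. As drawn, C9 and C1 stand on the same side of the C4-C5 double bond. The isobutyl group stays on C9 from start to finish, and none of its bonds changes.

The reaction as drawn is `CC(C)C[C:9](/[CH:5]=[CH:4]\[CH:1]=[CH2:8])=[O:3]>>CC(C)C[C:9]1=[CH:5][CH:4]=[CH:1][CH2:8][O:3]1`.

Both sides hold the same atoms, so this is an isomerisation: one molecule goes in and one comes out. Walk along the atoms from the oxygen to the methylene end: O3, C9, C5, C4, C1, C8. That makes six atoms, so a bond between the two ends closes a six-membered ring with one oxygen in it. Only one pair of atoms that were apart gets joined, C8 and O3, and no pair comes apart. Now count the double bonds. The open chain has three: the carbonyl and the two in the chain. The ring has two, both between carbons, at C5-C9 and C1-C4, and these are the places where the open chain has single bonds. O3 now has two carbon neighbours and stands on the doubly bonded C9, so the product is a cyclic enol ether.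

What does it cost to get from the open chain to the ring?

Energies are electronic, at B3LYP-D3(BJ)/def2-SVP; the barrier is counted from the minimum at the reactant end of the path; each number in a solvent rests on single points at the gas-phase geometries and is set against the gas phase; 0.5 kcal/mol or less counts as about the same. For this ring closure the calculation finds a barrier of 16.1 kcal/mol in the gas phase. With the conductor-like model, acetonitrile raises the barrier by 0.9 kcal/mol; toluene raises it by 0.4 kcal/mol: the second counts as about the same as in the gas phase. With SMD, acetonitrile raises the barrier by 0.2 kcal/mol; toluene lowers it by 0.1 kcal/mol: both count as about the same as in the gas phase. The two continuum models part most for acetonitrile: SMD gives a barrier 0.7 kcal/mol lower than the conductor-like model. By charge is meant the IAO charge. The labelled atoms are, as drawn, the carbonyl carbon C9, its oxygen O3 and the four chain carbons C5, C4, C1 and C8; at them the new bond C8-O3 forms, C1-C4 and C5-C9 rise to double bonds, and C8-C1, C4-C5 and C9-O3 drop to single bonds. The labelled atoms bear about as much charge, whatever its sign, at the transition state as at the reactant end of the path. In every 100 steps computed alike whose labelled atoms bear about as much charge, signs aside, at the transition state, acetonitrile in the conductor-like model lowers the barrier in 48, raises it in 17 and leaves it about the same in 35: this step belongs to the 17 with the higher barrier; in SMD acetonitrile leaves this step's barrier about the same.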